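`[CH:9]#[N+:1][O-:3].CO[C:7]1=[CH:5]CCCC1=O>>CO[C@:7]12C(=O)CCC[C@H:5]1[CH:9]=[N:1][O:3]2`

`[CH:9]#[N+:1][O-:3].C[C:7]1=[CH:5]CCCC1=O>>C[C@@:7]12C(=O)CCC[C@@H:5]1[CH:9]=[N:1][O:3]2`

Read from left to right, both reactions drawn here are of one class: each is a 1,3-dipolar cycloaddition of a nitrile oxide to an alkene.

The single change between the two structures is the group on C7 of the ring partner: a methoxy group in the methoxy member, a methyl group in the methyl member. That ring partner is a six-membered cyclic ketone with a C5-C7 double bond; C7 is joined directly to the carbonyl carbon, and C5 carries one hydrogen and a ring methylene. The other molecule, the same in both reactions, is the parent nitrile oxide: the chain C9, N1, O3, with one hydrogen on C9, a formal positive charge on N1 and a formal negative charge on O3. In both reactions two bonds form, C9-C5 and O3-C7. C5-C7 drops to a single bond and C9-N1 drops to a double bond; no bond is drawn as breaking. The changed group stands directly on C7, an atom that gains a bond. Each product is bicyclic: the six-membered ring, its ketone intact, shares the C5-C7 edge with a five-membered ring of C5, C9, N1, O3 and C7. In the product, C7 carries the changed group, O3, C5 and the carbonyl carbon, and C9 keeps its hydrogen.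

The zero of both barriers is the separated molecules; the barriers are told in electronic energy, all of them at B3LYP-D3(BJ)/def2-SVP; each structure is the one optimised in the gas phase, and the solvent model is laid on it by a single point; two barriers that lie 1.0 kcal/mol or less apart count as too close to call.

The barriers in the gas phase are 5.3 kcal/mol for the methoxy member and 9.1 kcal/mol for the methyl member: the methoxy member has the lower one, by 3.8 kcal/mol.

In a conductor-like polarizable continuum model of toluene the barrier is 7.3 kcal/mol for the methoxy member and 9.5 kcal/mol for the methyl member; the methoxy member's is the lower by 2.2 kcal/mol.

The methoxy member's barrier moves by +2.0 kcal/mol from the gas phase to the conductor-like model of toluene, the methyl member's by +0.4 kcal/mol; with its sign, as the methyl member's barrier less the methoxy member's, the gap reads +3.8 kcal/mol and then +2.2 kcal/mol: a move of 1.6 kcal/mol.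

Over 781 counted pairs, made of 884 reactions of this class, a gap moves by 0.2 kcal/mol in the median where a barrier moves by 0.9 kcal/mol (sizes alone), and by 0.4 kcal/mol or less in eight pairs of ten; the order that is called in the gas phase, in 445 pairs, stands in the conductor-like model of toluene in 420, is turned round in none and is too close to call in 25; the count holds this pair too.

With a further pair of the class in view, the gap in the conductor-like model of toluene is estimated as the gap in the gas phase, plus or minus 0.4 kcal/mol in eight cases of ten; the barriers themselves move at least twice as far: 0.9 kcal/mol in the median against 0.2 kcal/mol; these numbers leave aside how near the continuum model comes to the truth.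

With 1.6 kcal/mol, the move of this pair's gap lies beyond the 0.4 kcal/mol that eight of ten keep; and the order stands: the lower barrier is the methoxy member's in the gas phase and in the conductor-like model of toluene.

How often such an estimate holds was counted on some computed cases of the class; for further cases it may hold less often.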